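Let us begin with what the forecaster could see, and what it could not. It had the structures, the bonds that change and the question asked, and you have the same drawing: `C1N(CCN(C1)Cc1ccc(cc1)C(=O)Nc1ccc(c(CN[c:4]2cnc3[nH]c(c[c:2]3[cH:8]2)C(=O)NC)c1)C)C.[CH3:6]>>C1N(CCN(C)C1)Cc1ccc(C(=O)Nc2ccc(c(CN[C:4]3[C@@H:8]([C:2]4C(=NC=3)NC(=C4)C(NC)=O)[CH3:6])c2)C)cc1`. It had no number from any calculation.

What can you read off for yourself? The substrate carries two fused rings, one five-membered and one six-membered. In the six-membered ring, C8 bears one hydrogen and lies between C2, a ring-fusion carbon, and C4, which carries the amino nitrogen. The methyl radical brings C6, and C8-C6 is the one bond that forms. In the product, C8 bears both a hydrogen and the methyl group.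

The drawing shows an attack of a small carbon radical on a ring carbon of a six-membered aromatic ring.

So how high should the barrier be? The forecaster reasoned that the step would cost the six-membered ring its aromatic character, but that the unpaired electron should spread well through the ring system. It thought the pyrrole-like portion and the conjugated amide group should stabilize the adduct. It expected the electronic barrier to lie somewhat below that for methyl addition to plain benzene. It assumed that joining two species into one would add a penalty in translational and rotational entropy on top of that.

And where should the new bond stand at the transition state? The forecaster judged the addition to be exothermic with a low electronic barrier. It concluded that the transition state should be early and that the C8-C6 distance should remain long.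

Now to the calculation. Values are gas-phase free energy (low modes after Grimme, 1 atm and 298 K), counted from the isolated molecules. The neural network potential OrbMol v2 supplied both geometries and energies.

How high is the climb, then? It comes out as a barrier of 16.0 kcal/mol; the blind guess of 17.0 kcal/mol for the barrier lies 1.0 kcal/mol over the calculated value. Across the whole step, the calculation finds a -14.5 kcal/mol reaction energy between the separated, relaxed molecules of the two sides. The barrier comes from a single initial conformer.

Next, look at the two ring bonds at C8. The optimised structures give a C2-C8 distance of 1.40 Å at the reactant end and a C8-C4 distance of 1.38 Å in the path's first minimum. Next comes a C2-C8 distance of 1.41 Å in the transition structure, with C8-C4 measuring 1.41 Å at the transition state. The same pair shows C2-C8 of length 1.49 Å at the path's end and a C8-C4 distance of 1.51 Å at the product end of the path.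

Finally, what about the new bond itself? Its computed length is a C8-C6 distance of 1.54 Å at the path's end. And at the transition state? There the computed structure has a C8-C6 distance of 2.29 Å in the transition structure, and the forecast of 2.30 Å for C8-C6 is 0.01 Å longer than the calculated value. The potential was trained to match ωB97M-V with def2-TZVPD. The energy of the separated reactants was raised by four tenths of a kcal/mol, a correction fitted to DFT on like steps.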